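Note to self: read the drawing first. `C/[CH:7]=[S+:2]/[O-:5].N#CC[C:1]1=[CH:4]CCCC1>>C[C@@H:7]1[S:2][O:5][C@H:4]2CCCC[C@@:1]12CC#N`

C7 carries a methyl group and one hydrogen, and S2 stands between C7 and O5. On the ring partner, C1 carries the cyanomethyl arm, with the cyano group one methylene away from the ring. C4, the other end of the ring double bond, carries one hydrogen. C7-C1 forms and O5-C4 forms. In the same step C7-S2 drops to a single bond and C1-C4 drops to a single bond. The product has a five-membered ring holding S2 and O5, fused to the six-membered carbocycle.

The step drawn here, read from left to right, is a 1,3-dipolar cycloaddition of a sulfine (a thiocarbonyl oxide) to an alkene.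

The group on the reacting carbon of the ring sits under the dipole's middle atom, and the ring that holds the reacting double bond points away from that atom.

From the structures one would expect the trisubstituted unactivated alkene to offer no strong electronic bias. The forecaster reasoned that the quaternary centre at C1 would cost energy and that the ring would have to buckle into a cis-fused bicycle. The methyl on C7 should add to that cost. The forecaster thought the sulfine reasonably reactive and its oxygen end small. For the reaction energy, the forecaster reasoned that trading two pi bonds for two sigma bonds should pay well. It expected three things to trim that gain: a weak sulfur-oxygen single bond, the cost of the new ring, the loss of the sulfine's stabilisation.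

For what follows, energies are given in electronic energy at ωB97M-V/def2-TZVP//B3LYP-D3(BJ)/def2-SVP in the gas phase, unless something else is named, and a barrier is counted from the separated molecules. The calculation finds a 21.0 kcal/mol barrier in electronic energy above the separated molecules at ωB97M-V/def2-TZVP//B3LYP-D3(BJ)/def2-SVP in the gas phase. The blind forecast of 24.0 kcal/mol for the barrier in electronic energy above the separated molecules at ωB97M-V/def2-TZVP//B3LYP-D3(BJ)/def2-SVP in the gas phase came out 3.0 kcal/mol too high.

That is the bare electronic number, and the other kinds of energy come one at a time. Zero-point energy is the vibrational energy a molecule keeps even at absolute zero. With it included, the step has a 22.5 kcal/mol barrier in electronic energy with zero-point energy above the separated molecules at ωB97M-V/def2-TZVP//B3LYP-D3(BJ)/def2-SVP in the gas phase. Enthalpy brings a 21.8 kcal/mol barrier in enthalpy above the separated molecules at ωB97M-V/def2-TZVP//B3LYP-D3(BJ)/def2-SVP in the gas phase. Free energy brings a 35.9 kcal/mol barrier in free energy (harmonic, 1 atm) above the separated molecules at ωB97M-V/def2-TZVP//B3LYP-D3(BJ)/def2-SVP in the gas phase. Treating the low modes differently yields a 36.3 kcal/mol barrier in free energy (low modes after Grimme, 1 atm) above the separated molecules at ωB97M-V/def2-TZVP//B3LYP-D3(BJ)/def2-SVP in the gas phase. Changing the standard state yields a 34.0 kcal/mol barrier in free energy (harmonic, 1 M) above the separated molecules at ωB97M-V/def2-TZVP//B3LYP-D3(BJ)/def2-SVP in the gas phase. With both changes in place, the step has a 34.4 kcal/mol barrier in free energy (low modes after Grimme, 1 M) above the separated molecules at ωB97M-V/def2-TZVP//B3LYP-D3(BJ)/def2-SVP in the gas phase.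

Now the functional and basis set, on unchanged geometries. With the saddle point and the minima on both sides kept as optimised at B3LYP-D3(BJ)/def2-SVP, the barrier in electronic energy above the separated molecules in the gas phase comes to 9.1 kcal/mol at B3LYP-D3(BJ)/def2-SVP, 21.6 kcal/mol at M06-2X/def2-TZVP, 14.5 kcal/mol at ωB97X-D/def2-SVP, 23.4 kcal/mol at ωB97X-D/def2-TZVP and 21.0 kcal/mol at ωB97M-V/def2-TZVP. Level by level, going from B3LYP-D3(BJ)/def2-SVP to M06-2X/def2-TZVP//B3LYP-D3(BJ)/def2-SVP, in electronic energy in the gas phase, raises the barrier, counted from the separated molecules, by 12.5 kcal/mol. Next, going from B3LYP-D3(BJ)/def2-SVP to ωB97X-D/def2-SVP//B3LYP-D3(BJ)/def2-SVP, in electronic energy in the gas phase, raises the barrier, counted from the separated molecules, by 5.4 kcal/mol. Then, going from B3LYP-D3(BJ)/def2-SVP to ωB97X-D/def2-TZVP//B3LYP-D3(BJ)/def2-SVP, in electronic energy in the gas phase, raises the barrier, counted from the separated molecules, by 14.3 kcal/mol.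

Solvent comes last, with two continuum models for each of two solvents. Going from the gas phase to a conductor-like polarizable continuum model of acetonitrile at B3LYP-D3(BJ)/def2-SVP, in electronic energy, raises the barrier, counted from the separated molecules, by 1.9 kcal/mol. Then, going from the gas phase to the SMD (solvation model based on density) continuum model of acetonitrile at B3LYP-D3(BJ)/def2-SVP, in electronic energy, raises the barrier, counted from the separated molecules, by 1.9 kcal/mol. For the other solvent, going from the gas phase to a conductor-like polarizable continuum model of toluene at B3LYP-D3(BJ)/def2-SVP, in electronic energy, moves the barrier, counted from the separated molecules, by 1.0 kcal/mol, which counts as about the same. Finally, going from the gas phase to the SMD (solvation model based on density) continuum model of toluene at B3LYP-D3(BJ)/def2-SVP, in electronic energy, raises the barrier, counted from the separated molecules, by 2.0 kcal/mol.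

Last question: where does the step lead? The path has a -30.1 kcal/mol reaction energy in electronic energy between the minima at the two ends of the path at ωB97M-V/def2-TZVP//B3LYP-D3(BJ)/def2-SVP in the gas phase. It also has a -34.6 kcal/mol reaction energy in electronic energy between the minima at the two ends of the path at B3LYP-D3(BJ)/def2-SVP in the gas phase. The step has a -36.0 kcal/mol reaction energy in electronic energy between the separate, relaxed molecules of the two sides at ωB97M-V/def2-TZVP//B3LYP-D3(BJ)/def2-SVP in the gas phase. The blind forecast of -22.0 kcal/mol for the reaction energy in electronic energy between the separate, relaxed molecules of the two sides at ωB97M-V/def2-TZVP//B3LYP-D3(BJ)/def2-SVP in the gas phase came out 14.0 kcal/mol too high.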